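`C/[C:8](c1ccc([N+](=O)[O-])cc1)=[S+:2]\[O-:9].FC(F)(F)[C:4]#[CH:6]>>C[C@@:8]1(c2ccc([N+](=O)[O-])cc2)[S:2][O:9][C:4](C(F)(F)F)=[CH:6]1`

`CC(C)(C)/[C:8](C)=[S+:2]/[O-:9].FC(F)(F)[C:4]#[CH:6]>>CC(C)(C)[C@@:8]1(C)[S:2][O:9][C:4](C(F)(F)F)=[CH:6]1`

Taken from left to right as drawn, the one reaction is a 1,3-dipolar cycloaddition of a sulfine (a thiocarbonyl oxide) to an alkyne and so is the other.

Both reactions share one alkyne, whose C4 carries a trifluoromethyl group and whose C6 carries a hydrogen, and both share the sulfine unit, in which C8 is doubly bonded to S2 and S2 carries O9. On the left-hand side of each reaction stand two separate molecules: the sulfine, with a formal positive charge on S2 and a formal negative charge on O9, and the alkyne. On the right-hand side stands one neutral molecule, a five-membered ring that runs C8, S2, O9, C4, C6 and back to C8. Two bonds are new in both reactions: C8-C6 forms between the sulfine carbon and the hydrogen-bearing alkyne carbon, and O9-C4 forms between the sulfine oxygen and the carbon with the trifluoromethyl group. No bond between these atoms is gone as drawn; C8-S2 drops to a single bond, and C6-C4 drops to a double bond. The changed group sits directly on C8, an atom whose bonds change, on both sides, beside a methyl group. In the 4-nitrophenyl member it is a benzene ring joined to C8 through one ring carbon, with the nitro group further off, at the ring position opposite that carbon. In the tert-butyl member it is a quaternary carbon bearing three methyl groups, joined to C8.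

Only the kind of energy changes; level and medium stay B3LYP-D3(BJ)/def2-SVP and the gas phase; the structures of reactants and products were optimised once, at B3LYP-D3(BJ)/def2-SVP, and their harmonic frequencies come from that level too; one definition serves both members: right-hand side less left-hand side, taken between the separate, relaxed molecules of the two sides; lower means further towards the negative; at 1.0 kcal/mol or less apart, two reaction energies are too close to call; the zero-point-corrected energy of a molecule is its electronic energy together with what its harmonic vibrations hold at absolute zero.

In electronic energy, -60.7 kcal/mol is computed as the reaction energy of the 4-nitrophenyl member, -64.4 kcal/mol as that of the tert-butyl member; the difference comes to 3.7 kcal/mol, and the lower value belongs to the tert-butyl member.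

The 4-nitrophenyl member's reaction energy in the zero-point-corrected energy amounts to -56.7 kcal/mol, the tert-butyl member's to -60.4 kcal/mol: a difference of 3.7 kcal/mol, and the tert-butyl member lies lower.

The difference, the tert-butyl member's reaction energy less the 4-nitrophenyl member's, is what a formal exchange would cost or give: the tert-butyl member's reaction forwards together with the 4-nitrophenyl member's backwards.

The shifts from electronic energy to the zero-point-corrected energy are +4.0 kcal/mol (the 4-nitrophenyl member) and +4.0 kcal/mol (the tert-butyl member): the difference stays at -3.7 kcal/mol, the same to the tenth.

For this class the count runs over 566 pairs, which draw on 461 reactions: by size, reaction energies shift by 4.3 kcal/mol in the median and differences change by 0.2 kcal/mol; eight in ten differences change by no more than 0.3 kcal/mol; ranking is possible in electronic energy for 435 pairs: in the zero-point-corrected energy the ranking comes out the same in 422, opposite in none, too close to call in 13; this pair was itself counted.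

In the case of one more pair from this class, the difference in electronic energy serves as the estimate in the zero-point-corrected energy, to within 0.3 kcal/mol eight times out of ten; the lower member stays the lower in 422 of 435 pairs that can be ranked; one reaction energy alone shifts by 4.3 kcal/mol in the median, at least double the 0.2 kcal/mol of a difference; the accuracy of the harmonic treatment is not what these counts test.

The rule holds exactly here: the difference is the same to the tenth at both settings; the ranking is the same both times: the tert-butyl member lies lower in electronic energy and in the zero-point-corrected energy.

How often such an estimate holds was counted on some computed cases of the class; for further cases it may hold less often.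

Oxidised sulfur needs a larger basis than def2-SVP. On the same geometries the more reliable ωB97M-V/def2-TZVP gives electronic reaction energies of -52.0 kcal/mol for the 4-nitrophenyl member and -53.4 kcal/mol for the tert-butyl member.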